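Student: Which bonds have to be made and broken in `N#C[C:2]([CH:5]=[CH2:4])=[CH2:7].N#C[C:1]#[CH:6]>>N#C[C:2]1=[CH:5][CH2:4][CH:6]=[C:1](C#N)[CH2:7]1`?

Tutor: Two bonds have to be made, C4-C6 and C7-C1. The step drawn here, read from left to right, is a Diels-Alder reaction with an alkyne as the dienophile. On the left stand two molecules. The diene is a chain of four carbons in the order C7, C2, C5, C4, with double bonds C2-C7 and C4-C5 at its two ends and a single bond C5-C2 between them. C2 carries a cyano group and C5 one hydrogen, while C4 and C7 are methylene ends. The alkyne is cyanoacetylene: C1 and C6 share a triple bond, C1 carries a cyano group of its own, and C6 carries one hydrogen. On the right stands one molecule, a cyclohexadiene whose six-membered ring runs C2, C5, C4, C6, C1, C7. No two atoms bonded on the left are parted on the right; what is lost is multiple bonding. C2-C7 and C4-C5 each drop to a single bond, C5-C2 rises to a double bond, and C6-C1 is a double bond on the product side. The cyano-bearing carbons C2 and C1 both flank C7.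

Electronic energies in the gas phase are used throughout; each reaction energy is taken between the separate, relaxed molecules of the two sides; the two levels differ in how the energy is computed, not in the structures: the geometries are those of B3LYP-D3(BJ)/def2-SVP. This step's reaction energy reads -63.0 kcal/mol at B3LYP/def2-SVP and -68.8 kcal/mol at B3LYP-D3(BJ)/def2-SVP; the shift is -5.8 kcal/mol. Among the 393 steps counted for this class, the median shift is -9.3 kcal/mol, with eight of ten between -11.8 kcal/mol and -7.0 kcal/mol; this step is not among those counted; it lies over that span. As to a further step of the class, the class's rule gives that step's reaction energy at B3LYP-D3(BJ)/def2-SVP as the one at B3LYP/def2-SVP less 9.3 kcal/mol, allowing 2.5 kcal/mol (how far that span reaches from its median); that margin is on the change of level alone. Applied to this step, the rule turns -63.0 kcal/mol into -72.3 kcal/mol (less 9.3 kcal/mol); the calculation at B3LYP-D3(BJ)/def2-SVP has -68.8 kcal/mol; the difference, 3.5 kcal/mol, is outside the margin; the rule aside, 5.8 kcal/mol separates the value at B3LYP/def2-SVP from the value at B3LYP-D3(BJ)/def2-SVP.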